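`COC(=O)[C:8]1=[CH:5][C@H:9]2C[C@@H](C(F)(F)F)[C@@H:3]1[O:1][C:6]2=O`

Start with what hangs on the reacting atoms. C8 carries the ester group and is drawn double to C5. Its neighbour C3 carries the ring oxygen O1 and is also joined to the carbon bearing the trifluoromethyl group. C9 carries the carbonyl carbon C6, so O1 and C6 link C3 to C9 as a bridge.

The step as drawn is `COC(=O)[C:8]1=[CH:5][C@H:9]2C[C@@H](C(F)(F)F)[C@@H:3]1[O:1][C:6]2=O>>COC(=O)[C:8]1=[CH:3][C@H](C(F)(F)F)C[CH:9]=[CH:5]1.O=[C:6]=[O:1]`.

The step drawn here, read from left to right, is a retro-Diels-Alder loss of carbon dioxide from the bicyclic adduct of a 2-pyrone and an alkene.

Two bonds break, C9-C6 and C3-O1, and O1 leaves with C6 as carbon dioxide, `O=C=O`. C9-C5, C8-C3 and O1-C6 each rise to a double bond, and C5-C8 drops to a single bond. What remains of the six-membered carbon ring is the diene `COC(=O)C1=C[C@H](C(F)(F)F)CC=C1`, still carrying the ester and the trifluoromethyl group.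

From these structures the forecaster expected both bonds to lengthen through a single transition state, with no intermediate on the way. The forecaster reasoned that C3-O1 would be the weaker bond and that positive character at C3 would spread into the ester-bearing double bond. The forecaster judged C9-C6 to be the stiffer bond, so C3-O1 should run ahead of it. The forecaster reasoned that the stable linear carbon dioxide and the new conjugated diene should drive the step, and it concluded that the transition state would be central. The forecaster argued that the height of the barrier would come from the strong carbon-carbon bond that would have to break.

Now for the path itself. For all that comes, energies are given in electronic energy at B3LYP-D3(BJ)/def2-SVP in the gas phase, unless something else is named, and a barrier is counted from the minimum at the reactant end of the path. Bond orders are Wiberg bond orders in the IAO basis and charges are IAO charges.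

Take the two breaking bonds, C9-C6 and C3-O1: at 1% of the stretch of the path in which the bonds change the electronic energy at B3LYP-D3(BJ)/def2-SVP in the gas phase is 9.9 kcal/mol above the minimum at the reactant end of the path, with C9-C6 at 1.53 Å (bond order 0.91), C3-O1 at 1.59 Å (0.84).

Where does the transition state lie? The transition state lies at 51% of the stretch of the path in which the bonds change. The blind forecast that the transition state would be central holds: the two breaking bonds have made 55% of their change in bond order at the transition state, on average: by that measure (under 40% early, over 60% late) it is central; where it lies on the way, in per cent of the stretch, is another measure.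

Do C3-O1 and C9-C6 change together or one after the other? C3-O1 reaches half of its change at 40% of the stretch of the path in which the bonds change, and C9-C6 reaches half of its change at 57% of that stretch. The blind forecast that C3-O1 would change before C9-C6 along the path holds: along the path C3-O1 changes before C9-C6. On the shape of the path, the forecast that the path would run in one stage holds: the path has a single stage.

How high is the climb? The calculation gives a barrier in electronic energy above the minimum at the reactant end of the path at ωB97M-V/def2-TZVP//B3LYP-D3(BJ)/def2-SVP in the gas phase that comes to 39.3 kcal/mol. Beside it stands a barrier in electronic energy above the minimum at the reactant end of the path at B3LYP-D3(BJ)/def2-SVP in the gas phase that comes to 33.2 kcal/mol. The blind forecast of 32.0 kcal/mol for the barrier in electronic energy above the minimum at the reactant end of the path at B3LYP-D3(BJ)/def2-SVP in the gas phase lies 1.2 kcal/mol under the calculated value and counts as a hit.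

Now C9-C6 and C3-O1 again: at 77% of the stretch of the path in which the bonds change the electronic energy at B3LYP-D3(BJ)/def2-SVP in the gas phase is 24.0 kcal/mol above the minimum at the reactant end of the path, with C9-C6 at 2.14 Å (bond order 0.21), C3-O1 at 2.30 Å (0.08).

At 77% of that stretch the path is not yet at its end: the energy there lies 31.9 kcal/mol above the minimum at the product end of the path. The whole step has a -7.9 kcal/mol reaction energy in electronic energy between the minima at the two ends of the path at B3LYP-D3(BJ)/def2-SVP in the gas phase.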